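Read as drawn, `C[SiH:8](C)[C@@H:3]1[CH:4]=[CH:7][CH:5]=[C:1]1c1cc(F)cc(F)c1>>C[SiH:8](C)[C@:1]1(c2cc(F)cc(F)c2)[CH:3]=[CH:4][CH:7]=[CH:5]1` has a dimethylsilyl group on C3 and a difluorophenyl group on the neighbouring ring carbon C1. The step drawn here, read from left to right, is a [1,5]-sigmatropic shift of a silyl group around a cyclopentadiene ring. The reactant `C[SiH:8](C)[C@@H:3]1[CH:4]=[CH:7][CH:5]=[C:1]1c1cc(F)cc(F)c1` has a five-membered carbon ring in which C3 is the one saturated atom, bearing one hydrogen and Si8, and is drawn as a stereocentre. Going round the ring from C3, the atoms run C4, C7, C5, C1, and the two drawn double bonds are C4-C7 and C1-C5. Si8 bears two methyl groups and one hydrogen. C1 bears the aryl ring and no hydrogen, and the two fluorine atoms of that aryl ring stand meta to its point of attachment. C4, C5 and C7 each bear one hydrogen. C3 and C1 are direct neighbours in the ring, and these two atoms are the ones between which the silicon changes its place. All the bonds that change lie among Si8 and the five ring carbons; the aryl ring and the two methyl groups keep their bonds as drawn. Si8-C3 breaks and Si8-C1 forms in the same step. In the ring, C1-C5 drops to a single bond and C7-C4 drops to a single bond, while C3-C4 rises to a double bond and C5-C7 rises to a double bond. The product `C[SiH:8](C)[C:1]1(c2cc(F)cc(F)c2)[CH:3]=[CH:4][CH:7]=[CH:5]1` has C1 as its saturated ring atom, now bearing Si8 and the aryl ring, and its new double bonds are C3-C4 and C5-C7. Gas phase, electronic energies, barriers from the reactant at its lowest located minimum; the geometries come from B3LYP-D3(BJ)/def2-SVP. The barrier of this step: 14.1 kcal/mol at M06-2X/def2-TZVP; 14.8 kcal/mol at ωB97M-V/def2-TZVP; the move, +0.7 kcal/mol. In its class, 212 steps computed alike, the same change comes to +1.0 kcal/mol in the median and to between +0.7 kcal/mol and +1.1 kcal/mol in eight of ten: this step lies at the lower edge of that span. The barrier at M06-2X/def2-TZVP with the class's median added came within 0.3 kcal/mol of the barrier at ωB97M-V/def2-TZVP in eight of ten or more of these steps: allow for as much on a next step of the class. For this step the sum is 15.1 kcal/mol and the barrier at ωB97M-V/def2-TZVP 14.8 kcal/mol: 0.3 kcal/mol apart, within the allowance.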